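Both paths start from the same two molecules: `C[N+:1](=[CH2:6])[N-:9]C(=O)c1ccccc1` and propyne, `C[C:5]#[CH:3]`. N1 carries a methyl group and the positive charge and is double-bonded to the methylene carbon C6. Its neighbour N9 carries the negative charge and the benzoyl group. In propyne, C5 bears the methyl group and C3 is the terminal carbon with its hydrogen. Both paths tie C6 and N9 to the two alkyne carbons, and two bonds form on each. C6-N1 drops to a single bond, and the triple bond of propyne ends up a double bond. Each product has a five-membered ring with its two nitrogens side by side. As drawn, the benzoyl group and both methyl groups come through unchanged.

The fork is about which alkyne carbon goes to which end. On the substituted carbon at carbon path, `C[N+:1](=[CH2:6])[N-:9]C(=O)c1ccccc1.C[C:5]#[CH:3]>>C[N:1]1[CH2:6][C:5](C)=[CH:3][N:9]1C(=O)c1ccccc1`, C6-C5 and N9-C3 form. On the substituted carbon at nitrogen path, `C[N+:1](=[CH2:6])[N-:9]C(=O)c1ccccc1.C[C:5]#[CH:3]>>C[N:1]1[CH2:6][CH:3]=[C:5](C)[N:9]1C(=O)c1ccccc1`, the partners swap, and C6-C3 and N9-C5 form. Reminder for later: the names go by the methyl-bearing alkyne carbon, C5, and by the kind of atom it ends up bonded to. The methyl-bearing ring carbon sits next to the methylene carbon in `CC1=CN(C(=O)c2ccccc2)N(C)C1` and next to the benzoyl-bearing nitrogen in `CC1=CCN(C)N1C(=O)c1ccccc1`.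

Open questions: how far have the new bonds come at each transition state? How high is each barrier? Does one path stand clear of the other? And what sets the two transition states apart?

Start with the substituted carbon at carbon path, and fix the yardstick for bond changes: the bond orders are of Wiberg's kind, in the IAO basis, at B3LYP-D3(BJ)/def2-SVP. How far along are C6-C5 and N9-C3 at the saddle point? In the calculation, C6-C5 has covered 31% of the way to its product bond order at the transition state of the substituted carbon at carbon path, and N9-C3 has covered 22% of the way to its product bond order. Turning to the substituted carbon at nitrogen path, C6-C3 has covered 35% of the way to its product bond order at the transition state of the substituted carbon at nitrogen path, while N9-C5 has covered 18% of the way to its product bond order.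

Both saddle points are in hand, and the next question is how high each one stands. What follows is electronic energy at ωB97M-V/def2-TZVP on geometries from B3LYP-D3(BJ)/def2-SVP in the gas phase, with each barrier counted from the separated molecules, wherever nothing else is named. In the calculation, the barrier in electronic energy above the separated molecules at ωB97M-V/def2-TZVP//B3LYP-D3(BJ)/def2-SVP in the gas phase on the substituted carbon at nitrogen path, 13.7 kcal/mol, and that on the substituted carbon at carbon path, 14.6 kcal/mol, are about the same. What gap lies between them? As a single number, the barrier in electronic energy above the separated molecules at ωB97M-V/def2-TZVP//B3LYP-D3(BJ)/def2-SVP in the gas phase of the substituted carbon at carbon path and that of the substituted carbon at nitrogen path lie 0.9 kcal/mol apart, which counts as about the same. For the verdict, the substituted carbon at nitrogen path and the substituted carbon at carbon path lie too close to name a winner.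

Now the transition states side by side, one question at a time. How far have the forming bonds come, taken as a pair? Here the mean share of their change in bond order that the two forming bonds have made at the transition state of the substituted carbon at nitrogen path, 26%, and that at the transition state of the substituted carbon at carbon path, 27%, are about the same. Where do the saddle points stand on their paths? Computed, the transition state is early in both paths. How evenly do the two new bonds share the change? The calculation has that the synchronicity at the transition state of the substituted carbon at nitrogen path, 0.67, is smaller than that at the transition state of the substituted carbon at carbon path, 0.83. Which of C6-C3 and N9-C5 has come further? Here C6-C3 is further along than N9-C5 at the transition state of the substituted carbon at nitrogen path.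

What about the two products? Relative to the starting molecules, the reaction energy in electronic energy between the separate, relaxed molecules of the two sides at ωB97M-V/def2-TZVP//B3LYP-D3(BJ)/def2-SVP in the gas phase on the substituted carbon at nitrogen path, -58.8 kcal/mol, and that on the substituted carbon at carbon path, -58.7 kcal/mol, are about the same. One more look, at the level of the geometries themselves: the barrier in electronic energy above the separated molecules at B3LYP-D3(BJ)/def2-SVP in the gas phase on the substituted carbon at nitrogen path, 8.3 kcal/mol, is lower than that on the substituted carbon at carbon path, 10.0 kcal/mol.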